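`N[CH:6]([OH:1])[NH:8][CH:3]=O`

What does it take for the hydroxyl oxygen O1 to leave one carbon and end up on another, with a whole molecule splitting in two between the pictures?

The reactant is `N[CH:6]([OH:1])[NH:8][CH:3]=O`. C6 carries an amino group, the hydroxyl oxygen O1 and the nitrogen N8. N8 in turn carries the formyl carbon C3. The products are `[H]/[N:8]=[CH:6]\N` and `O=[CH:3][OH:1]`. Setting the two sides next to each other gives the list of changes. C3-O1 forms. N8-C3 breaks. C6-O1 breaks. C6-N8, drawn single in the reactant, rises to a double bond in the product. The four reacting atoms O1, C6, N8 and C3 form a ring of four at the saddle point. O1 keeps its hydrogen on both sides, so no hydrogen has to change places.

The drawing leaves several things open. How close is O1 to its new carbon at the saddle point, and how distant from its old one? Which of the breaking bonds has changed further? Does the saddle point look like the reactant or like the products? What does the step cost?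

The RGD1 data set gives the saddle point and the energies: electronic energies at B3LYP-D3/TZVP in the gas phase, each side as the set optimised it, each molecule on its own. Ours, on the set's geometries, are the bond orders (Wiberg, IAO basis) and the IAO charges, at B3LYP-D3(BJ)/def2-SVP. The set assigned the saddle point to this reaction with a trained classifier, and it reports no path followed from it at a DFT level.

The distances are the thing to know before anything else, and the optimised saddle point has lengths of 1.93 Å for C3-O1 and 1.53 Å for N8-C3 and 2.14 Å for C6-O1 at the transition state. A distance alone does not say what remains of a bond, which calls for the bond orders of the two breaking bonds: the bond order of C6-O1 at the transition state, 0.26, is smaller than that of N8-C3, 0.82. What of the new bond and of the bond inside the ring that is kept? Here the calculation finds C3-O1 with a bond order of 0.41 at the transition state and C6-N8 with a bond order of 1.32.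

How far has each bond come, counted as a share of its own change? For the oxygen's old bond, C6-O1 stands at 74% of its change in bond order. For the other two, C3-O1 stands at 36% of its change in bond order, and N8-C3 stands at 36% of its change in bond order. On the two breaking bonds, at the transition state, C6-O1 is further along than N8-C3. On the two bonds of O1, at the transition state, C3-O1 is less advanced than C6-O1.

How evenly is the change spread? The analysis returns a synchronicity of 0.74 at the transition state. Which side does the saddle point look like? Across the bonds, the three forming and breaking bonds have made 48% of their change in bond order on average at the transition state, and the transition state is central.

Now the cost. The computed climb is a 47.3 kcal/mol barrier above the reactant. How do the two sides compare? The step has a reaction energy of 15.0 kcal/mol. And the way back? For the back reaction there is a 32.2 kcal/mol reverse barrier above the separate products.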